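`C[C:8](C)(/[CH:5]=[CH:3]/c1cccc(C#N)c1)[S:9][C:1]#[N:6]`

Two methyl groups sit on C8, right next to S9, and a benzene ring carrying a cyano group sits on C3, in this step: `C[C:8](C)(/[CH:5]=[CH:3]/c1cccc(C#N)c1)[S:9][C:1]#[N:6]>>C[C:8](C)=[CH:5][C@H:3](c1cccc(C#N)c1)[N:6]=[C:1]=[S:9]`. What lies between those two carbons? You find C5, double-bonded to C3 on the left and joined to C8 by a single bond. At the other end, S9 holds C1, and C1 holds the terminal nitrogen, N6. The step drawn here, read from left to right, is a [3,3]-sigmatropic rearrangement of an allylic cyanate or thiocyanate to an isocyanate or isothiocyanate.

Which bonds must change? Read the two sides against each other and you see that N6-C3 forms and S9-C8 breaks. The drawing shifts around them as well: C5-C3 drops to a single bond, C8-C5 rises to a double bond and C1-S9 rises to a double bond. N6-C1 is triple on the left and double on the right. At the saddle point, the reacting atoms C8, S9, C1, N6, C3 and C5 form a ring of six atoms.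

Where do the structures come from? The saddle point and the minima on both sides were optimised at B3LYP-D3(BJ)/def2-SVP, the geometry's own level. Every other level you meet here is a single point on those geometries. Two questions now stand open. How high is the barrier? And how far does that number differ from one level to another?

The setting, unless another is named: electronic energy, B3LYP-D3(BJ)/def2-SVP, the gas phase, with a barrier measured from the reactant at its lowest located minimum. What does the geometry's own level give? The calculation finds a barrier of 14.5 kcal/mol above the reactant at its lowest located minimum, in electronic energy at B3LYP-D3(BJ)/def2-SVP in the gas phase. For the step as a whole, you get a reaction energy of -8.0 kcal/mol between the reactant and the product, each at its lowest located minimum, in electronic energy at B3LYP-D3(BJ)/def2-SVP in the gas phase.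

Now change the basis set alone. What is the barrier here? This single point yields a barrier of 14.8 kcal/mol above the reactant at its lowest located minimum, in electronic energy at B3LYP-D3(BJ)/def2-TZVP//B3LYP-D3(BJ)/def2-SVP in the gas phase. Across the step, you have a reaction energy of -4.0 kcal/mol between the reactant and the product, each at its lowest located minimum, in electronic energy at B3LYP-D3(BJ)/def2-TZVP//B3LYP-D3(BJ)/def2-SVP in the gas phase. From B3LYP-D3(BJ)/def2-SVP to B3LYP-D3(BJ)/def2-TZVP//B3LYP-D3(BJ)/def2-SVP the barrier, counted from the reactant at its lowest located minimum, moves by 0.3 kcal/mol: the two values count as about the same; both barriers are in electronic energy in the gas phase.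

Next comes a level whose name lacks the dispersion suffix and carries another basis set. What do you read there? The barrier comes out as a barrier of 14.9 kcal/mol above the reactant at its lowest located minimum, in electronic energy at B3LYP/6-31G(d)//B3LYP-D3(BJ)/def2-SVP in the gas phase. The two ends of the step are separated by a reaction energy of -8.7 kcal/mol between the reactant and the product, each at its lowest located minimum, in electronic energy at B3LYP/6-31G(d)//B3LYP-D3(BJ)/def2-SVP in the gas phase. From B3LYP-D3(BJ)/def2-SVP to B3LYP/6-31G(d)//B3LYP-D3(BJ)/def2-SVP the barrier, counted from the reactant at its lowest located minimum, moves by 0.4 kcal/mol: the two values count as about the same; both barriers are in electronic energy in the gas phase.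

Last comes a new functional, on the basis set of the first single point. What stands there? The calculation now has a barrier of 23.2 kcal/mol above the reactant at its lowest located minimum, in electronic energy at M06-2X/def2-TZVP//B3LYP-D3(BJ)/def2-SVP in the gas phase. For the whole step, you find a reaction energy of -2.3 kcal/mol between the reactant and the product, each at its lowest located minimum, in electronic energy at M06-2X/def2-TZVP//B3LYP-D3(BJ)/def2-SVP in the gas phase. From B3LYP-D3(BJ)/def2-SVP to M06-2X/def2-TZVP//B3LYP-D3(BJ)/def2-SVP the barrier, counted from the reactant at its lowest located minimum, rises by 8.7 kcal/mol; both barriers are in electronic energy in the gas phase.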